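`[RhH:1]<-1(<-[C-]#[O+])(<-[P:5](C2CCCCC2)(C2CCCCC2)C2CCCCC2)(<-[CH2:3]=[CH:2]1CN1C/C(SC1=S)=C1/N(C)C=CC=C1)<-[C-:6]#[O+]`

A: The organic partner is an allyl chain on the nitrogen of a five-membered ring, and its end carbons, C2 and C3, sit side-on on Rh1. That ring also holds a thione and a ring sulfur. The ring carbon beside that sulfur is double-bonded to a six-membered ring with a methylated nitrogen.

B: Draw it for me.

A: `[RhH:1]<-1(<-[C-]#[O+])(<-[P:5](C2CCCCC2)(C2CCCCC2)C2CCCCC2)(<-[CH2:3]=[CH:2]1CN1C/C(SC1=S)=C1/N(C)C=CC=C1)<-[C-:6]#[O+]>>[Rh:1]([C@H:2](CN1C/C(=C2/N(C=CC=C2)C)SC1=S)[CH3:3])(<-[C-]#[O+])(<-[C-:6]#[O+])<-[P:5](C1CCCCC1)(C1CCCCC1)C1CCCCC1`

B: What sits on the metal?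

A: An arrow marks a ligand atom that lends electrons to the metal, and arrows from neighbouring carbons stand for one side-on hold. At the start Rh1 carries tricyclohexylphosphine and two carbon monoxide ligands. H1 is bonded to Rh1 as well. In the final form C2 is bonded to Rh1, and C3 has become a methyl group.

B: What kind of step is this, and where do the numbers come from?

A: What happens here is an insertion of an alkene into a rhodium-hydrogen bond that gives the branched alkyl. As drawn, C3-H1 forms, and Rh1-H1 and Rh1-C3 break. The origin of structures and energies is the neural network potential OrbMol v2.

B: Is the alkene ready to react in the starting form?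

A: The alkene starts turned across the bond from Rh1 to H1 and must line up on the way. This is a single step of the cycle, from a complex treated as already formed.

B: The forecaster had the structures, the kind of step and a remark on the starting form, and no number. It read the start as a five-coordinate hydride with a full valence shell, and it charged the turning of the alkene to the barrier, as energies ran from the unturned minimum. It judged that the two carbon monoxide ligands drew density from the metal, which kept the hydride mobile and the alkene only moderately held. It saw the tricyclohexylphosphine crowding the site where C2 became bound, with the side arm forced to tuck away, and it added a little to the usual modest barrier of such insertions. It weighed the new sigma bonds against the lost valence pair and the crowding at the secondary carbon, and it called the product slightly uphill. For the saddle point it pictured a tight four-centre arrangement, early for hydrogen transfer, with H1 still near the metal and the forming bond to C3 still long.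

A: Now the calculation. OrbMol v2 aims to copy ωB97M-V/def2-TZVPD, and a small network trained at this level on similar steps corrected its electronic energies.

B: What do those energies leave out?

A: Electronic energies include no zero-point energy, while a hydrogen moves in this step. The zero is the starting minimum, in gas-phase electronic energy. The calculation yields an activation barrier of 12.1 kcal/mol. The barrier comes from one starting conformer. On the barrier the forecaster named 13.0 kcal/mol, which is 0.9 kcal/mol too high.

B: And the end of the step?

A: The step ends 11.0 kcal/mol below its start. The forecast of 4.0 kcal/mol for the end minus the start lay 15.0 kcal/mol too high. The final form faces a return barrier of 23.1 kcal/mol.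

B: What does the saddle point look like?

A: At the top of the barrier C3-H1 is 1.60 Å, in the final form 1.09 Å. On C3-H1 in the transition structure the forecaster said 1.73 Å, which is 0.13 Å too long. Rh1-H1 goes from 1.56 Å in the starting form to 1.62 Å at the top of the barrier. On Rh1-H1 in the transition structure the forecaster gave 1.65 Å, which is 0.03 Å too long. Rh1-C3 is 2.25 Å at the top of the barrier. At the top of the barrier Rh1-C2 comes to 2.15 Å. At the top of the barrier the angle C2-Rh1-H1 comes to 77°. In the starting form C2-C3 is 1.39 Å, at the top of the barrier 1.43 Å, in the final form 1.53 Å.

B: And the other ligands on the metal?

A: In the starting form Rh1-P5 is 2.43 Å, at the top of the barrier 2.36 Å. In the starting form Rh1-C6 is 1.93 Å, at the top of the barrier 1.97 Å. Forms with the ligands rearranged were not computed.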